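I look at the groups first. `CC[c:3]1o[cH:7][cH:1][cH:2]1` is a furan ring with an ethyl group on C3 and a hydrogen on C7, the two carbons beside the ring oxygen. `CC/[CH:8]=[N:4]/C` is an imine with an ethyl group on C8 and a methyl group on N4. Each end of the carbon-nitrogen double bond carries one group.

I see two ways to join these molecules. I draw the endo meta path: `CC[c:3]1o[cH:7][cH:1][cH:2]1.CC/[CH:8]=[N:4]/C>>CC[C@@:3]12O[C@@H:7]([CH:1]=[CH:2]1)[C@@H:8](CC)[N:4]2C`. There C7-C8 forms and C3-N4 forms. That is the meta connection. I draw the exo ortho path: `CC[c:3]1o[cH:7][cH:1][cH:2]1.CC/[CH:8]=[N:4]/C>>CC[C@:3]12O[C@H:7]([CH:1]=[CH:2]1)[N:4](C)[C@H:8]2CC`. There C3-C8 forms and C7-N4 forms. That is the ortho connection. In both connections C8-N4 drops to a single bond. C7-C1 and C2-C3 each drop to a single bond as well, and C1-C2 rises to a double bond. Each connection comes in an endo and an exo form. That gives four paths with two names each: endo meta, exo meta, endo ortho and exo ortho.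

How high is each barrier? I start from the reasoning made on the structures alone.

The forecaster reasoned that the ethyl group on C3 would act as a donor and would focus nucleophilic character on C7. It reasoned that C8 would be the electrophilic end of the imine. The forecaster judged that C7 with C8 and C3 with N4 would be the best-matched pairing. It argued that C3 with C8 would fight the polarization and would force two ethyl groups into contact. The forecaster expected that the ortho paths would lie above the meta paths. It reasoned that in each connection the exo path would be the lower one because the ethyl on C8 would stay away from the ring. The forecaster expected that the endo ortho path would be the highest of all.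

Unless something else is named, an energy here is an electronic energy at ωB97M-V/def2-TZVP on geometries from B3LYP-D3(BJ)/def2-SVP in the gas phase and a barrier is counted from the separated molecules. The blind forecast that the barriers would rise in the order the exo meta path, the endo meta path, the exo ortho path and the endo ortho path does not hold: in rising order of the barrier in electronic energy above the separated molecules at ωB97M-V/def2-TZVP//B3LYP-D3(BJ)/def2-SVP in the gas phase: the exo meta path, 26.0 kcal/mol; the exo ortho path, 29.4 kcal/mol; the endo ortho path, 30.7 kcal/mol, and the endo meta path, 31.2 kcal/mol, about the same.

Now I follow each path to its transition state. The reacting atoms form a ring of six atoms in all four. The bond orders are of Wiberg's kind, in the IAO basis, at B3LYP-D3(BJ)/def2-SVP.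

I take the meta connection in its endo form. Its saddle point shows 1.89 Å for C7-C8 and 2.23 Å for C3-N4 at the transition state of the endo meta path. The two forming bonds have made 49% of their change in bond order on average. At the transition state of the endo meta path, C3-N4 is less advanced than C7-C8.

I move to the exo form of that connection. Its saddle point has 1.97 Å for C7-C8 and 2.09 Å for C3-N4 at the transition state of the exo meta path. The two forming bonds have made 49% of their change in bond order on average.

On to the ortho connection, exo form. I find 2.09 Å for C3-C8 and 1.95 Å for C7-N4 at the transition state of the exo ortho path. The two forming bonds have made 50% of their change in bond order on average. At the transition state of the exo ortho path, C3-C8 and C7-N4 are about equally far along.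

I finish the geometry with the endo form. Here I find 1.98 Å for C3-C8 and 2.08 Å for C7-N4 at the transition state of the endo ortho path. The two forming bonds have made 49% of their change in bond order on average.

I set the four side by side now. In rising order of the synchronicity at the transition state: the endo meta path, 0.76; the exo meta path, 0.86, and the endo ortho path, 0.87, about the same; the exo ortho path, 1.00. Where does each saddle point sit along its path? The transition state is central in all four paths.

I turn to the product side. I write down a reaction energy on the endo meta path of -2.0 kcal/mol in electronic energy between the separate, relaxed molecules of the two sides at ωB97M-V/def2-TZVP//B3LYP-D3(BJ)/def2-SVP in the gas phase. Beside it I put a reaction energy on the exo meta path of -4.2 kcal/mol in electronic energy between the separate, relaxed molecules of the two sides at ωB97M-V/def2-TZVP//B3LYP-D3(BJ)/def2-SVP in the gas phase. For the ortho connection I note a reaction energy on the exo ortho path of -2.5 kcal/mol in electronic energy between the separate, relaxed molecules of the two sides at ωB97M-V/def2-TZVP//B3LYP-D3(BJ)/def2-SVP in the gas phase. Its endo form comes to a reaction energy on the endo ortho path of -3.2 kcal/mol in electronic energy between the separate, relaxed molecules of the two sides at ωB97M-V/def2-TZVP//B3LYP-D3(BJ)/def2-SVP in the gas phase.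

Last, the gaps between the saddle points. Across the four I have a range of 5.2 kcal/mol between the lowest and the highest value of the barrier in electronic energy above the separated molecules at ωB97M-V/def2-TZVP//B3LYP-D3(BJ)/def2-SVP in the gas phase in the series. Within the meta connection, the barrier in electronic energy above the separated molecules at ωB97M-V/def2-TZVP//B3LYP-D3(BJ)/def2-SVP in the gas phase of the exo meta path lies 5.2 kcal/mol below that of the endo meta path. Across the endo and exo forms of the two connections, the barrier in electronic energy above the separated molecules at ωB97M-V/def2-TZVP//B3LYP-D3(BJ)/def2-SVP in the gas phase of the endo ortho path lies 4.7 kcal/mol above that of the exo meta path. Then I compare the two exo forms. The barrier in electronic energy above the separated molecules at ωB97M-V/def2-TZVP//B3LYP-D3(BJ)/def2-SVP in the gas phase of the exo meta path lies 3.4 kcal/mol below that of the exo ortho path. The exo meta path is favoured over the exo ortho path, of the paths computed.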